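`[CH2:7]=[O+:4][O-:9].CC(C)(C)[OH:5]`

The reacting carbon C7 is an unsubstituted methylene end, and the hydroxyl oxygen O5 carries a tert-butyl group, as the reaction shows: `[CH2:7]=[O+:4][O-:9].CC(C)(C)[OH:5]>>CC(C)(C)[O:5][CH2:7][O:4][OH:9]`. As drawn, from left to right, this step is an addition of the O-H bond of a single water or alcohol molecule across a carbonyl oxide, computed in the gas phase. On the left stand two molecules. `[CH2:7]=[O+:4][O-:9]` is the carbonyl oxide, a chain of three heavy atoms, C7, O4 and O9, drawn with a double bond C7-O4, a formal positive charge on the middle atom O4 and a formal negative charge on the terminal O9. `CC(C)(C)[OH:5]` is tert-butyl alcohol, whose O5 bears the hydrogen H5. On the right stands one molecule, the hydroperoxide `CC(C)(C)[O:5][CH2:7][O:4][OH:9]`. Two bonds are new there: C7-O5, which joins the alcohol oxygen to the methylene carbon, and O9-H5, which places the hydroxyl hydrogen on the terminal oxygen. O5-H5 breaks. C7-O4 drops to a single bond, and the product carries no formal charge. Throughout this class two molecules become one; both reaction energies are taken between the separate, relaxed molecules of the two sides, the reactant side's energy being taken off the product side's; geometries, harmonic frequencies and energies are all computed at B3LYP-D3(BJ)/def2-SVP in the gas phase; each species counts as an ideal gas at 1 atm, 298.15 K. The electronic reaction energy of this step, -52.7 kcal/mol, becomes -37.4 kcal/mol in free energy: the correction amounts to +15.3 kcal/mol. By itself the entropy term is +12.1 kcal/mol: of two molecules' translation and rotation only one molecule's is left in the product; the remaining +3.2 kcal/mol of the correction comes from zero-point energy and thermal enthalpy. Leaving the class aside and counting all 22,021 computed steps in which two molecules become one, none larger than 28 non-hydrogen atoms, the corrections centre on a median of +18.1 kcal/mol, with four in five between +16.1 kcal/mol and +19.7 kcal/mol; for a step whose class is not counted, that gives: electronic reaction energy plus 18.1 kcal/mol, margin 2.0 kcal/mol. That count is mostly of cycloadditions, though, and a whole class of any kind can lie outside its margin, often at about 15 kcal/mol. Counting this class alone, 95 steps give a median correction of +15.4 kcal/mol, four in five between +13.6 kcal/mol and +16.6 kcal/mol; this step lies inside that range. With the class known, add 15.4 kcal/mol to a further step's electronic reaction energy to get the one in free energy, with a margin of 1.8 kcal/mol, as far as that range reaches from the median; a margin here is on the correction alone, not on the reaction energy's own accuracy. This step by the coarser rule: -34.6 kcal/mol, against -37.4 kcal/mol from the calculation, a gap of 2.8 kcal/mol, outside that rule's margin of 2.0 kcal/mol. The class's rule yields -52.7 kcal/mol plus 15.4 kcal/mol, that is -37.3 kcal/mol, and leaves 0.1 kcal/mol to the computed -37.4 kcal/mol: inside the class's margin of 1.8 kcal/mol; on this step the class's rule is the closer of the two.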